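Which bonds have to be made and broken in `C[Se@@:6](=[O:7])[C:3]1([CH2:8]C#N)CCCCCC1>>C[Se:6][OH:7].N#C[CH:8]=[C:3]1CCCCCC1`?

The step drawn here, read from left to right, is a selenoxide syn elimination. H8-O7 forms, H8-C8 breaks and C3-Se6 breaks. H8 passes from C8 to O7, and C8-C3 rises to a double bond. The two carbon atoms that lose a partner, C3 and C8, are bonded to each other on both sides of the arrow.

The reactant side is one molecule, `C[Se@@:6](=[O:7])[C:3]1([CH2:8]C#N)CCCCCC1`. Se6 carries three partners: a methyl group, O7 through a double bond, and C3. It is drawn with a defined configuration. O7 has no hydrogen on this side. C3 carries Se6, C8 and two ring carbons, and it has no hydrogen of its own. C8 carries H8, a second hydrogen and the cyano group. The ring of this molecule holds seven carbon atoms.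

The product side is two molecules. One is `C[Se:6][OH:7]`, in which Se6 carries the methyl group and a single bond to O7, and O7 carries the former H8. The other is `N#C[CH:8]=[C:3]1CCCCCC1`, an alkene with C3 in the ring and C8 outside it, where C8 carries the cyano group and one hydrogen.

Reaction energies are differences between the separate, relaxed molecules of the two sides; both levels are run on one set of geometries, from B3LYP-D3(BJ)/def2-SVP; electronic energies in the gas phase are used throughout. The reaction energy of this step is -4.2 kcal/mol at M06-2X/def2-TZVP, -2.4 kcal/mol at ωB97M-V/def2-TZVP; the shift is +1.8 kcal/mol. Within the class, over 99 counted steps, shifts run from +0.6 kcal/mol to +1.4 kcal/mol in eight cases of ten, with a median of +1.0 kcal/mol; this step is among those counted and lies over that span. On a further step of the class, its reaction energy at M06-2X/def2-TZVP plus 1.0 kcal/mol stands for the one at ωB97M-V/def2-TZVP, with a margin of 0.4 kcal/mol (how far that span reaches from its median); that margin is on the change of level alone. Worked on this step, -4.2 kcal/mol plus 1.0 kcal/mol makes -3.2 kcal/mol, against -2.4 kcal/mol at ωB97M-V/def2-TZVP; the two values lie 0.8 kcal/mol apart, outside the margin.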